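How far can the median of a class stand in for one of its members? Here is a case to try that on, starting from the drawings alone.

The reactant is `[H]/N=[C:3](/N)[N+:9](O)(C=C)[O-:1]`. N9 carries four things: the oxide oxygen O1, a hydroxyl group, a vinyl group and the amidine carbon C3. N9 has a formal positive charge and O1 a formal negative one. The product is `[H]/N=[C:3](/N)[O:1][N:9](O)C=C`. There C3 sits on O1, and O1 lies between C3 and N9, so both formal charges are gone. Reading one drawing against the other, C3-O1 forms and N9-C3 breaks. The amidine carbon moves from nitrogen to the neighbouring oxygen, and the three reacting atoms, C3, N9 and O1, form a ring of three at the transition state. The vinyl and hydroxyl groups stay where they are on N9.

What can be said about the barrier before this molecule itself is treated? That depends on what it is grouped with.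

What makes these reactions one class: C3-O1 forms, N9-C3 breaks, and N9-O1 changes its bond order; one reactant molecule; the RGD1 data set, computed anew at B3LYP-D3(BJ)/def2-SVP. Nothing else is shared by rule. The numbers of the class are counted over the 47 reactions of this class from the RGD1 data set that we have computed anew, each with a path of our own that joins its two ends.

A word on conventions before the energies: barriers are counted from the minimum at the reactant end of the path; unless something else is named they are given in electronic energy, in the gas phase, at ωB97M-V/def2-TZVP//B3LYP-D3(BJ)/def2-SVP.

The group has a median barrier of the class of 27.2 kcal/mol in electronic energy above the minimum at the reactant end of the path. Its spread runs from a 10th-percentile barrier of the class of 18.2 kcal/mol to a 90th-percentile barrier of the class of 35.3 kcal/mol. The same count yields a median reaction energy of the class of -24.0 kcal/mol in electronic energy.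

What does that say for our amidine? For this reaction, the class card's estimate of 27.5 kcal/mol for the barrier in electronic energy above the minimum at the reactant end of the path at ωB97M-V/def2-TZVP//B3LYP-D3(BJ)/def2-SVP in the gas phase, made without this reaction, came out 1.0 kcal/mol too high. How reliable is such a figure across the group? The count over the group returns a mean absolute error of 8.0 kcal/mol for the card's own estimate of the barrier in electronic energy (the median of the other members), each member left out in turn.

Now the molecule's own result. The search for the saddle point of the shift ends with a barrier of 26.5 kcal/mol in electronic energy above the minimum at the reactant end of the path at ωB97M-V/def2-TZVP//B3LYP-D3(BJ)/def2-SVP in the gas phase. From end to end the path has a reaction energy of -13.6 kcal/mol in electronic energy between the minima at the two ends of the path at ωB97M-V/def2-TZVP//B3LYP-D3(BJ)/def2-SVP in the gas phase.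

How does the three-atom ring look at the top? The group again comes before the case: its saddle points have a median C3-O1 length of 1.71 Å at the transition states of the class, with a 90th-percentile C3-O1 length of 2.05 Å. For the new bond of our case, the class card's estimate of 1.71 Å for C3-O1 at the transition state, made without this reaction, came out exactly right. For the bond to nitrogen, the class card's estimate of 1.59 Å for N9-C3 at the transition state, made without this reaction, came out 0.03 Å too short. The optimised saddle point itself shows lengths of 1.71 Å for C3-O1 and 1.62 Å for N9-C3 at the transition state. Where on the path does that geometry lie? In the calculation, this is an early transition state. Which of the two bonds has changed further there? For that question, bond orders are Wiberg bond orders in the IAO basis, at B3LYP-D3(BJ)/def2-SVP. By that yardstick, at the transition state, C3-O1 is further along than N9-C3.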